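Notes to self on the methoxy shift in `C[O:6][CH:7](O)/[CH:4]=[C:2](\C)N`, which ends as `C[O:6][C:2](C)(N)/[CH:4]=[CH:7]/O`. Start with what sits where. C7 carries the methoxy oxygen O6 and a hydroxyl group, and it is bonded to C4. C4 is joined by a double bond to C2, which bears a methyl group and an amino group. In the product O6 sits on C2 next to those same two groups, and C7 keeps only its hydroxyl group.

So the bookkeeping is short. C7-O6 breaks. C2-O6 forms. C2-C4 drops to a single bond, and C7-C4 rises to a double bond. The reacting atoms C2, C4, C7 and O6 make up a ring of four atoms at the transition state.

What would one expect from the drawing alone? The forecaster reasoned that a four-centre shift across three carbons would be an unfavourable arrangement, so the path should be uneven and ionic in character. The forecaster argued that the hydroxyl group on C7 would steady positive charge there once O6 starts to leave, and that the amino and methyl groups on C2 would steady the other end of the allylic cation. The forecaster concluded that the old carbon-oxygen bond should stretch ahead of any bonding at C2, and that the path would run in two stages through one saddle. The forecaster judged reactant and product to be roughly balanced in energy, so the transition state should be central. The forecaster thought that separating charge without a medium would cost real energy, so it expected a barrier of middling height.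

Now walk the path. Conventions for these notes: what follows is electronic energy at B3LYP-D3(BJ)/def2-SVP in the gas phase wherever nothing else is named, with each barrier counted from the minimum at the reactant end of the path. Also, the bond orders are of Wiberg's kind, in the IAO basis.

The thing to look at on the way up is O6 and its two carbon partners: at 26% of the stretch of the path in which the bonds change the electronic energy at B3LYP-D3(BJ)/def2-SVP in the gas phase is 41.7 kcal/mol above the minimum at the reactant end of the path, with C2-O6 at 2.53 Å (bond order 0.07), C7-O6 at 1.95 Å (0.51).

On the sequence: the blind forecast that C7-O6 would change before C2-O6 along the path holds: along the path C2-O6 lags behind C7-O6.

Where does the top lie? On its position: the forecast that the transition state would be central holds: judged by how far the bond changes have come, the transition state is central.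

How high is it? For the top of this path the calculation gives a barrier of 48.2 kcal/mol in electronic energy above the minimum at the reactant end of the path at B3LYP-D3(BJ)/def2-SVP in the gas phase. On the same geometries the calculation gives a barrier of 52.7 kcal/mol in electronic energy above the minimum at the reactant end of the path at ωB97M-V/def2-TZVP//B3LYP-D3(BJ)/def2-SVP in the gas phase. On the height: the blind forecast of 28.0 kcal/mol for the barrier in electronic energy above the minimum at the reactant end of the path at B3LYP-D3(BJ)/def2-SVP in the gas phase came out 20.2 kcal/mol too low.

Does the profile show a separate ion-pair region beyond the saddle? On the shape: the blind forecast that the path would run in two stages does not hold: the path has a single stage.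

Finally, check where O6 stands at the product end of the stretch, again against both carbons: at 99% of the stretch of the path in which the bonds change the electronic energy at B3LYP-D3(BJ)/def2-SVP in the gas phase is 19.9 kcal/mol above the minimum at the reactant end of the path, with C2-O6 at 1.55 Å (bond order 0.81), C7-O6 at 2.56 Å (0.02).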